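How close can somebody get to this transition state from the drawn structures alone?

Let us begin with what the forecaster could see: the structures, the bonds that change, the level of theory, the medium and the question asked. What it could not see was any number of the calculation. The step it looked at is this: `C1CC[CH:6]=[N+:2]([O-:7])C1.C/[CH:5]=[CH:3]\C(F)(F)F>>C[C@@H:5]1[C@H:6]2CCCC[N:2]2[O:7][C@@H:3]1C(F)(F)F`.

The step drawn here, read from left to right, is a 1,3-dipolar cycloaddition of a nitrone to an alkene.

Partner A is `[O-:7][N+:2]1=[CH:6]CCCC1`, which bears N2, C6 and O7, and partner B is `C/[CH:5]=[CH:3]\C(F)(F)F`, which bears C3 and C5.

Read the drawing slowly. In partner A, C6 is double-bonded to N2 inside a six-membered ring, and N2 carries a positive formal charge and O7 a negative one. In partner B, C3 and C5 share the double bond, C5 bears a methyl group and C3 bears a trifluoromethyl group, and the two groups stand cis. Two bonds form, C6-C5 and O7-C3, so a new ring closes through N2, O7, C3, C5 and C6. This ring is fused to the old one at N2 and C6. As drawn, C6-N2 and C5-C3 each drop to a single bond, and the formal charges are gone from the product.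

Now the forecaster's reasoning. It reasoned that the trifluoromethyl group would lower the acceptor orbital of the alkene and polarise it. It expected the larger coefficient on C5, the carbon remote from that group. The nitrone carbon C6 should then attack C5 preferentially. That should make C6-C5 the more advanced of the forming bonds and leave O7-C3 behind it. The forecaster guessed a length for C6-C5 and a distinctly longer one for O7-C3. Both forming bonds should still be some way from their final lengths at the transition state, and the alkene and the nitrone should have only partly pyramidalised. The forecaster concluded that the transition state would be central, resembling neither reactants nor product. The forecaster thought that the methyl group on C5 and the cis arrangement of the two groups would raise the barrier. It reasoned that a cyclic nitrone should be reasonably reactive. From these points the forecaster guessed a barrier above the complex of the two partners.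

Now we can open the calculation, beginning with geometry. For the carbon-carbon bond the calculation gives a C6-C5 distance of 1.54 Å at the product end of the path and a C6-C5 distance of 2.12 Å at the transition state.

The forecast of 2.15 Å for C6-C5 turned out 0.03 Å too long, which counts as a hit.

The carbon-oxygen bond comes out with an O7-C3 distance of 1.42 Å at the product end of the path and an O7-C3 distance of 2.11 Å at the transition state.

The forecast of 2.35 Å for O7-C3 turned out 0.24 Å too long.

Lengths are one measure of progress, and bond orders are another. The bond orders are of Wiberg's kind, in the IAO basis, at B3LYP-D3(BJ)/def2-SVP. The two new bonds show a C6-C5 bond order of 0.42 at the transition state and an O7-C3 bond order of 0.34. Among the bonds already present, the optimised structure has a C6-N2 bond order of 1.32, a C5-C3 bond order of 1.47 and an O7-N2 bond order of 1.23. The pair of new bonds comes with a synchronicity of 0.90 at the transition state. On average the two forming bonds stand at 38% of their change in bond order at the transition state. The blind forecast that the transition state would be central does not hold: the saddle point is early.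

That leaves the energy of the step. Unless the sentence names something else, read every energy as electronic energy at B3LYP-D3(BJ)/def2-TZVP on geometries from B3LYP-D3(BJ)/def2-SVP in the gas phase and every barrier as measured from the complex of the two partners. The path runs in one stage. Reaching the geometry of the transition state costs each partner energy. The electronic distortion energy of partner B at B3LYP-D3(BJ)/def2-SVP in the gas phase, 10.0 kcal/mol, is smaller than that of partner A, 18.2 kcal/mol. The pair then meets with an electronic interaction energy of -20.6 kcal/mol between the two distorted partners at the transition state at B3LYP-D3(BJ)/def2-SVP in the gas phase. The 18.2 kcal/mol of electronic energy to distort partner A, the 10.0 kcal/mol of electronic energy to distort partner B and the electronic interaction energy of -20.6 kcal/mol between them add up to the barrier of 7.6 kcal/mol in electronic energy above the separated molecules at B3LYP-D3(BJ)/def2-SVP in the gas phase. The step as a whole comes with a reaction energy that comes to -18.7 kcal/mol in electronic energy between the minima at the two ends of the path at B3LYP-D3(BJ)/def2-TZVP//B3LYP-D3(BJ)/def2-SVP in the gas phase. For the climb itself, the calculation arrives at a 14.9 kcal/mol barrier in electronic energy above the complex of the two partners at B3LYP-D3(BJ)/def2-TZVP//B3LYP-D3(BJ)/def2-SVP in the gas phase. The blind forecast of 16.5 kcal/mol for the barrier in electronic energy above the complex of the two partners at B3LYP-D3(BJ)/def2-TZVP//B3LYP-D3(BJ)/def2-SVP in the gas phase turned out 1.6 kcal/mol too high, which counts as a hit. On the same geometries the more reliable ωB97M-V/def2-TZVP gives this step a barrier of 14.6 kcal/mol above the complex of the two partners and a reaction energy of -30.3 kcal/mol.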